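`C[N:3]1C[C:1](O)=[C:9](O)[C:2]1=[O:7]`

N3-C1 to make, N3-C2 to break: that is the job in `C[N:3]1C[C:1](O)=[C:9](O)[C:2]1=[O:7]>>C[N:3]1C[C:1]1(O)[C:9](O)=[C:2]=[O:7]`. Its class: steps of two public data sets, computed anew, in which bonds between the same elements form, break and change their order in the same pattern.

The reactant is a five-membered cyclic amide. Going round its ring: N3, an unlabelled methylene carbon, C1, C9, C2, and back to N3. N3 is the amide nitrogen and carries a methyl group, so it has three carbon neighbours: the methyl carbon, the methylene carbon and C2. C2 is the carbonyl carbon, with O7 as its oxygen. C1 and C9 are joined by the ring's one carbon-carbon double bond, and each of them carries a hydroxyl group. C1 is also bonded to the methylene carbon, so N3 and C1 are two bonds apart through that carbon.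

Now the changes. N3-C1 forms. N3-C2 breaks, which takes out the amide link and opens the five-membered ring. C9-C1 drops to a single bond. C2-C9 rises to a double bond. C2-O7 is drawn as a double bond on both sides of the arrow.

The product is new in two places. A three-membered ring of N3, the methylene carbon and C1 has appeared, an aziridine, with the methyl group on N3 and with C1 bearing its hydroxyl group and the open chain. That chain is a ketene: C9 keeps its hydroxyl group and is double-bonded to C2, and C2 now has double bonds to C9 and O7 and nothing else.

Geometries from B3LYP-D3(BJ)/def2-SVP; on them electronic energies in the gas phase, barriers from the minimum at the reactant end of the path. From B3LYP/def2-SVP to B3LYP-D3(BJ)/def2-SVP this step's barrier goes from 81.7 kcal/mol to 81.5 kcal/mol: by -0.2 kcal/mol. The class's own record, 181 steps computed alike: a median move of -0.4 kcal/mol, eight of ten from -1.1 kcal/mol to +0.1 kcal/mol: this step lies inside that span. The class's median move, -0.4 kcal/mol, is small: what counts on a next step of this class computed alike is the allowance: the barrier at B3LYP/def2-SVP with the median added came within 0.7 kcal/mol of the barrier at B3LYP-D3(BJ)/def2-SVP in eight of ten or more of these steps. On this step itself 81.7 kcal/mol with the median added gives 81.3 kcal/mol, 0.2 kcal/mol from the 81.5 kcal/mol at B3LYP-D3(BJ)/def2-SVP: within that allowance; taken as it is, the barrier at B3LYP/def2-SVP misses that at B3LYP-D3(BJ)/def2-SVP by 0.2 kcal/mol; this step is itself among the 181 steps counted.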